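Five atoms make up the ring in which the bonds change, and the drawn step puts them in place: `COC(=O)[CH:7]=[N+:1]=[N-:3].CS(=O)(=O)[C:9]#[N:4]>>COC(=O)[C@H:7]1[N:1]=[N:3][N:4]=[C:9]1S(C)(=O)=O`. The step drawn here, read from left to right, is a 1,3-dipolar cycloaddition of a diazo compound to a nitrile. C7 carries the ester group and one hydrogen, and C9 carries the sulfonyl group. The chain C7, N1, N3 of one molecule meets the two atoms C9 and N4 of the other. Two bonds form, C7-C9 and N3-N4, and the ring closes. C7-N1 drops to a single bond, and C9-N4, drawn triple on the left, stands double on the right. The product is a ring of five atoms with a hydrogen still on C7.

Before I plan around a step like this, I want one figure for the climb, and a single saddle point can be quoted in several ways. How high is the pass? Which kind of energy is being quoted, and from which starting point is it counted?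

Unless something else is named, an energy here is an electronic energy at ωB97M-V/def2-TZVP on geometries from B3LYP-D3(BJ)/def2-SVP in the gas phase, and a barrier is counted from the separated molecules. The calculation gives the step a barrier in electronic energy above the separated molecules at ωB97M-V/def2-TZVP//B3LYP-D3(BJ)/def2-SVP in the gas phase that comes to 11.8 kcal/mol.

Now I go through the kinds of energy one at a time, starting from that bare electronic figure. Zero-point energy is the vibrational energy a molecule keeps even at absolute zero. With that term included, the step has a barrier in electronic energy with zero-point energy above the separated molecules at ωB97M-V/def2-TZVP//B3LYP-D3(BJ)/def2-SVP in the gas phase that comes to 12.9 kcal/mol. Enthalpy is the next kind to look at, and here the step has a barrier in enthalpy above the separated molecules at ωB97M-V/def2-TZVP//B3LYP-D3(BJ)/def2-SVP in the gas phase that comes to 12.4 kcal/mol. Free energy comes next, and the saddle point stands at a barrier in free energy (harmonic, 1 atm) above the separated molecules at ωB97M-V/def2-TZVP//B3LYP-D3(BJ)/def2-SVP in the gas phase that comes to 26.1 kcal/mol. A different treatment of the low modes brings a barrier in free energy (low modes after Grimme, 1 atm) above the separated molecules at ωB97M-V/def2-TZVP//B3LYP-D3(BJ)/def2-SVP in the gas phase that comes to 26.8 kcal/mol. The standard state is the last setting to change. That gives a barrier in free energy (harmonic, 1 M) above the separated molecules at ωB97M-V/def2-TZVP//B3LYP-D3(BJ)/def2-SVP in the gas phase that comes to 24.2 kcal/mol. Beside it stands a barrier in free energy (low modes after Grimme, 1 M) above the separated molecules at ωB97M-V/def2-TZVP//B3LYP-D3(BJ)/def2-SVP in the gas phase that comes to 24.9 kcal/mol.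

All of these figures start from the two molecules apart. At the reactant end of the path, though, the two partners sit together, and that minimum is a starting point of its own. The same saddle point then stands at a barrier in electronic energy above the complex of the two partners at ωB97M-V/def2-TZVP//B3LYP-D3(BJ)/def2-SVP in the gas phase that comes to 16.3 kcal/mol. For the free-energy figure, the step has a barrier in free energy (harmonic, 1 atm) above the complex of the two partners at ωB97M-V/def2-TZVP//B3LYP-D3(BJ)/def2-SVP in the gas phase that comes to 19.3 kcal/mol.

How far apart do the two zeros lie? Counted from the complex of the two partners the barrier in electronic energy at B3LYP-D3(BJ)/def2-SVP in the gas phase is 8.4 kcal/mol higher than counted from the separated molecules. Keep basis-set superposition in mind: with a double-zeta basis, partners that sit close use each other's basis functions, so the complex and the saddle point both come out a few kcal/mol too low relative to the separated molecules.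

What does the step deliver once the ring has closed? The step has a reaction energy in electronic energy between the minima at the two ends of the path at B3LYP-D3(BJ)/def2-SVP in the gas phase that comes to -5.9 kcal/mol. The ring closure shows a reaction energy in electronic energy between the minima at the two ends of the path at ωB97M-V/def2-TZVP//B3LYP-D3(BJ)/def2-SVP in the gas phase that comes to -9.7 kcal/mol.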